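`FC(F)(F)C[C@:2]1([F:9])[N:6]=[N:3]1`

Fluorine and a methylene group bearing a trifluoromethyl group sit on the ring carbon C2 of `FC(F)(F)C[C:2]1([F:9])[N:6]=[N:3]1`. The reactant holds a three-membered ring of one carbon and two nitrogen atoms. N6 and N3 are joined by a double bond, and each of them is bonded to C2. The step as drawn is `FC(F)(F)C[C@:2]1([F:9])[N:6]=[N:3]1>>FC(F)(F)C[C:2][F:9].[N:6]#[N:3]`. As drawn, from left to right, this step is a loss of dinitrogen from a diazirine to a carbene. Two bonds break, C2-N6 and C2-N3. N6 and N3 depart as `N#N`, and C2 keeps F9 and the methylene carbon in `F[C]CC(F)(F)F`.

How high is the barrier of this step, and which number does that phrase mean? Which kind of energy, which level and which medium stand behind it? Unless the sentence names something else, read every energy as electronic energy at ωB97M-V/def2-TZVP on geometries from B3LYP-D3(BJ)/def2-SVP in the gas phase and every barrier as measured from the reactant at its lowest located minimum. On that footing, the step has a barrier of 37.8 kcal/mol above the reactant at its lowest located minimum, in electronic energy at ωB97M-V/def2-TZVP//B3LYP-D3(BJ)/def2-SVP in the gas phase.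

The kinds of energy come next, and the zero-point term brings a barrier of 35.5 kcal/mol above the reactant at its lowest located minimum, in electronic energy with zero-point energy at ωB97M-V/def2-TZVP//B3LYP-D3(BJ)/def2-SVP in the gas phase. The enthalpy of activation is the enthalpy of the transition state minus that of the reactant, each being the electronic energy with its zero-point and thermal terms included. For this step the calculation arrives at a barrier of 35.7 kcal/mol above the reactant at its lowest located minimum, in enthalpy at ωB97M-V/def2-TZVP//B3LYP-D3(BJ)/def2-SVP in the gas phase. Free energy then comes to a barrier of 35.5 kcal/mol above the reactant at its lowest located minimum, in free energy (harmonic, 1 atm) at ωB97M-V/def2-TZVP//B3LYP-D3(BJ)/def2-SVP in the gas phase. A separate treatment of the low modes brings a barrier of 35.3 kcal/mol above the reactant at its lowest located minimum, in free energy (low modes after Grimme, 1 atm) at ωB97M-V/def2-TZVP//B3LYP-D3(BJ)/def2-SVP in the gas phase. The standard state is the remaining choice of this kind. The harmonic treatment then stands at a barrier of 35.5 kcal/mol above the reactant at its lowest located minimum, in free energy (harmonic, 1 M) at ωB97M-V/def2-TZVP//B3LYP-D3(BJ)/def2-SVP in the gas phase. The treatment of the low modes stands at a barrier of 35.3 kcal/mol above the reactant at its lowest located minimum, in free energy (low modes after Grimme, 1 M) at ωB97M-V/def2-TZVP//B3LYP-D3(BJ)/def2-SVP in the gas phase.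

The structures can also stay fixed while the energy is evaluated anew with other functionals and basis sets. With the saddle point and the minima on both sides kept as optimised at B3LYP-D3(BJ)/def2-SVP, the barrier in electronic energy above the reactant at its lowest located minimum in the gas phase comes to 37.2 kcal/mol at B3LYP-D3(BJ)/def2-SVP, 34.9 kcal/mol at B3LYP-D3(BJ)/6-31G(d), 39.8 kcal/mol at M06-2X/def2-TZVP, 39.3 kcal/mol at ωB97X-D/def2-TZVP and 37.8 kcal/mol at ωB97M-V/def2-TZVP. With the functional kept, set against B3LYP-D3(BJ)/def2-SVP, B3LYP-D3(BJ)/6-31G(d)//B3LYP-D3(BJ)/def2-SVP lowers the barrier, counted from the reactant at its lowest located minimum, by 2.3 kcal/mol; both barriers are in electronic energy in the gas phase. With the functional exchanged, set against B3LYP-D3(BJ)/def2-SVP, M06-2X/def2-TZVP//B3LYP-D3(BJ)/def2-SVP raises the barrier, counted from the reactant at its lowest located minimum, by 2.6 kcal/mol; both barriers are in electronic energy in the gas phase. A further functional completes the comparison: set against B3LYP-D3(BJ)/def2-SVP, ωB97X-D/def2-TZVP//B3LYP-D3(BJ)/def2-SVP raises the barrier, counted from the reactant at its lowest located minimum, by 2.1 kcal/mol; both barriers are in electronic energy in the gas phase.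

The medium comes last, with each solvent under two continuum models. At B3LYP-D3(BJ)/def2-SVP, in electronic energy, a conductor-like polarizable continuum model of toluene in place of the gas phase moves the barrier, counted from the reactant at its lowest located minimum, by 0.5 kcal/mol: the two values count as about the same. At B3LYP-D3(BJ)/def2-SVP, in electronic energy, the SMD (solvation model based on density) continuum model of toluene in place of the gas phase moves the barrier, counted from the reactant at its lowest located minimum, by 0.8 kcal/mol: the two values count as about the same. At B3LYP-D3(BJ)/def2-SVP, in electronic energy, a conductor-like polarizable continuum model of acetonitrile in place of the gas phase moves the barrier, counted from the reactant at its lowest located minimum, by 0.9 kcal/mol: the two values count as about the same. At B3LYP-D3(BJ)/def2-SVP, in electronic energy, the SMD (solvation model based on density) continuum model of acetonitrile in place of the gas phase raises the barrier, counted from the reactant at its lowest located minimum, by 1.6 kcal/mol.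

What remains is where the step leads. The path has a reaction energy of 11.3 kcal/mol between the minima at the two ends of the path, in electronic energy at B3LYP-D3(BJ)/def2-SVP in the gas phase. It also has a reaction energy of 5.6 kcal/mol between the minima at the two ends of the path, in electronic energy at ωB97M-V/def2-TZVP//B3LYP-D3(BJ)/def2-SVP in the gas phase.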